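`[H]/N=[CH:7]\OC(N)=O.O=[C:4]=[O:5]`

C7 of the first molecule carries three things: the hydrogen H7, a double bond to a nitrogen with a hydrogen of its own, and a single bond to an oxygen. That oxygen leads on to a carbamoyl group, a carbonyl carbon with an amino group on it. H7 is the one hydrogen on carbon in this molecule. The partner is carbon dioxide, with C4 between O5 and a second oxygen, each double-bonded to it. Drawn out with its labels, the reaction is `[H]/N=[CH:7]\OC(N)=O.O=[C:4]=[O:5]>>[H]/N=[C:7](\OC(N)=O)[C:4](=O)[OH:5]`.

What kind of step is this? A carbon-carbon bond forms, a hydrogen-oxygen bond forms, a carbon-hydrogen bond breaks and a carbon-oxygen double bond becomes a single bond: this pattern the step shares with the other members of its class, steps that start from two molecules, all from a public data set, all recomputed at one level. Of a structure only the changing bonds, and which of them have an atom in common, decide on membership; 10 non-hydrogen atoms is the largest member's size.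

Where does H7 go? The C7-H7 bond breaks and the new O5-H7 bond forms, which puts H7 on an oxygen of the former carbon dioxide. C4-O5 drops to a single bond.

What joins the two molecules? The new C4-C7 bond does. At the saddle point the reacting atoms C4, C7, H7 and O5 form a ring of four atoms.

What is new in the product? A carboxylic acid group stands on C7, with C4 as its carbon and O5 with the former H7 as its hydroxyl group, and C7 bears no hydrogen.

Both barriers count from the separated molecules, at B3LYP-D3(BJ)/def2-SVP, with geometries and harmonic frequencies of that level, as ideal gases at 298.15 K and 1 atm each; in this class two molecules meet at the saddle point. A free energy of activation holds more than the electronic barrier: the changes in zero-point energy and thermal enthalpy, and the entropy change times minus the temperature. In electronic energy the barrier is 75.7 kcal/mol, in free energy 82.8 kcal/mol: this step's correction comes to +7.1 kcal/mol. The entropy term alone comes to +10.4 kcal/mol: at the saddle point two molecules move as one unit, and free motion has turned into vibration. Counted over 86 of the class's steps, the correction has a median of +9.3 kcal/mol; the middle four fifths reach from +7.4 kcal/mol to +10.7 kcal/mol; the step told here lies under that range. Adding 9.3 kcal/mol to the electronic barrier of each of these steps gave the one in free energy to within 1.9 kcal/mol in at least four cases in five: the margin to keep. This step's own sum, 85.0 kcal/mol, misses the computed 82.8 kcal/mol by 2.2 kcal/mol: outside the margin.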